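Look at this six-membered ring, `CC(=O)OC[C:7]1=[C:8](C)[CH2:1][S@@:5](=O)[O:3][CH2:2]1`, and go round it with me. C7 and C8 share the double bond. C8 carries a methyl group, and C7 carries a methylene group that bears the acetate ester. Next to these two carbons sit two ring methylenes: C1 is bonded to sulfur, S5, and C2 to oxygen, O3. S5 and O3 are bonded to each other, and S5 carries a second oxygen outside the ring.

Now the whole step, as drawn: `CC(=O)OC[C:7]1=[C:8](C)[CH2:1][S@@:5](=O)[O:3][CH2:2]1>>CC(=O)OC[C:7]([C:8](C)=[CH2:1])=[CH2:2].O=[S:5]=[O:3]`. As drawn, from left to right, this step is a retro-hetero-Diels-Alder loss of sulfur dioxide from a sultine to a diene. What has to change? C1-S5 breaks and C2-O3 breaks. C1-C8 rises to a double bond, C7-C2 rises to a double bond, and C8-C7 drops to a single bond. O3-S5 rises to a double bond.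

The saddle point and the minima on both sides were optimised at B3LYP-D3(BJ)/def2-SVP in gas phase, and every other level here is a single point on those geometries. At the saddle point, the reacting atoms form an endo ring of six atoms. So how high is this barrier, and how far does the number differ from level to level?

One convention first: unless something else is named, an energy here is an electronic energy at B3LYP-D3(BJ)/def2-SVP in the gas phase and a barrier is counted from the reactant at its lowest located minimum. The geometry's own level gives a barrier of 19.9 kcal/mol above the reactant at its lowest located minimum, in electronic energy at B3LYP-D3(BJ)/def2-SVP in the gas phase. Your first single point brings a barrier of 17.7 kcal/mol above the reactant at its lowest located minimum, in electronic energy at B3LYP/6-31G(d)//B3LYP-D3(BJ)/def2-SVP in the gas phase. The second brings a barrier of 19.4 kcal/mol above the reactant at its lowest located minimum, in electronic energy at B3LYP/def2-SVP//B3LYP-D3(BJ)/def2-SVP in the gas phase. Change the name of the level again and you meet a barrier of 19.5 kcal/mol above the reactant at its lowest located minimum, in electronic energy at PBE0-D3(BJ)/def2-TZVP//B3LYP-D3(BJ)/def2-SVP in the gas phase. The last two levels give a barrier of 23.1 kcal/mol above the reactant at its lowest located minimum, in electronic energy at ωB97X-D/6-311+G(d,p)//B3LYP-D3(BJ)/def2-SVP in the gas phase and a barrier of 21.3 kcal/mol above the reactant at its lowest located minimum, in electronic energy at ωB97X-D/def2-TZVP//B3LYP-D3(BJ)/def2-SVP in the gas phase.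

What about the two ends of the step? The geometry's own level gives a reaction energy of 17.7 kcal/mol between the separate, relaxed molecules of the two sides, in electronic energy at B3LYP-D3(BJ)/def2-SVP in the gas phase. The first single point brings a reaction energy of 7.2 kcal/mol between the separate, relaxed molecules of the two sides, in electronic energy at B3LYP/6-31G(d)//B3LYP-D3(BJ)/def2-SVP in the gas phase. The second brings a reaction energy of 9.4 kcal/mol between the separate, relaxed molecules of the two sides, in electronic energy at B3LYP/def2-SVP//B3LYP-D3(BJ)/def2-SVP in the gas phase. The third has a reaction energy of 14.1 kcal/mol between the separate, relaxed molecules of the two sides, in electronic energy at PBE0-D3(BJ)/def2-TZVP//B3LYP-D3(BJ)/def2-SVP in the gas phase. The last two levels give a reaction energy of 13.7 kcal/mol between the separate, relaxed molecules of the two sides, in electronic energy at ωB97X-D/6-311+G(d,p)//B3LYP-D3(BJ)/def2-SVP in the gas phase and a reaction energy of 7.1 kcal/mol between the separate, relaxed molecules of the two sides, in electronic energy at ωB97X-D/def2-TZVP//B3LYP-D3(BJ)/def2-SVP in the gas phase.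

Back to the barrier: how far does each level stand from the geometry's own? Take them in the same order. For the first single point, from B3LYP-D3(BJ)/def2-SVP to B3LYP/6-31G(d)//B3LYP-D3(BJ)/def2-SVP the barrier, counted from the reactant at its lowest located minimum, falls by 2.2 kcal/mol; both barriers are in electronic energy in the gas phase. For the second, from B3LYP-D3(BJ)/def2-SVP to B3LYP/def2-SVP//B3LYP-D3(BJ)/def2-SVP the barrier, counted from the reactant at its lowest located minimum, moves by 0.5 kcal/mol: the two values count as about the same; both barriers are in electronic energy in the gas phase. For the third, from B3LYP-D3(BJ)/def2-SVP to PBE0-D3(BJ)/def2-TZVP//B3LYP-D3(BJ)/def2-SVP the barrier, counted from the reactant at its lowest located minimum, moves by 0.4 kcal/mol: the two values count as about the same; both barriers are in electronic energy in the gas phase. For the fourth, from B3LYP-D3(BJ)/def2-SVP to ωB97X-D/6-311+G(d,p)//B3LYP-D3(BJ)/def2-SVP the barrier, counted from the reactant at its lowest located minimum, rises by 3.2 kcal/mol; both barriers are in electronic energy in the gas phase. For the fifth, from B3LYP-D3(BJ)/def2-SVP to ωB97X-D/def2-TZVP//B3LYP-D3(BJ)/def2-SVP the barrier, counted from the reactant at its lowest located minimum, rises by 1.4 kcal/mol; both barriers are in electronic energy in the gas phase.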